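`C/[CH:4]=[CH:1]/[CH-:9][N+:8](c1c(F)c(F)c(F)c(F)c1F)=[CH2:2]>>C[C@@H:4]1[CH2:2][N:8](c2c(F)c(F)c(F)c(F)c2F)[CH:9]=[CH:1]1`

`C/[CH:4]=[CH:1]/[CH-:9][N+:8](c1ccc(C#N)cc1)=[CH2:2]>>C[C@H:4]1[CH2:2][N:8](c2ccc(C#N)cc2)[CH:9]=[CH:1]1`

The pair shown is made of two reactions of a single class: each time, from left to right as drawn, a 1,5-electrocyclisation of a C-vinyl azomethine ylide.

The single change between the two reactions is the aryl ring on N8: the pentafluorophenyl member carries a pentafluorophenyl ring there, and the 4-cyanophenyl member a 4-cyanophenyl ring. On the left-hand side of each reaction stands an open chain. Its methylene end, C2, is double-bonded to N8, which bears a formal positive charge. N8 is joined to C9, which bears a formal negative charge, and C9 to C1, which is double-bonded to C4. C4 carries a methyl group. The right-hand side of each reaction is an uncharged five-membered ring with one nitrogen in it. The ring closes where C2-C4 forms, and no bond breaks as drawn. N8-C2 drops to a single bond. C1-C4 drops to a single bond. C9-C1 rises to a double bond. The formal charges on N8 and C9 are gone on the right-hand side.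

On both sides of both reactions the changed group sits directly on N8, an atom whose bonds change. On the right-hand side that nitrogen stands in the ring between C2 and C9. In the pentafluorophenyl member, fluorine occupies each of the five aryl carbons not bound to N8. In the 4-cyanophenyl member, the cyano group stands on the aryl carbon opposite the one bound to N8, away from the atoms whose bonds change.

Structures are not part of the comparison: reactants and products are the gas-phase ones in both media; the level B3LYP-D3(BJ)/def2-SVP and electronic energy are common to the four reaction energies; right-hand side less left-hand side, taken between the reactant and the product, each at its lowest located minimum: that is either member's reaction energy; two reaction energies within 1.0 kcal/mol of each other are too close to call; otherwise the more negative one is named as the lower.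

Taken in the gas phase, the reaction energy is -44.6 kcal/mol in the pentafluorophenyl member's case and -45.1 kcal/mol in the 4-cyanophenyl member's: a difference of 0.5 kcal/mol, too close to call.

In a conductor-like polarizable continuum model of acetonitrile the reaction energy of the pentafluorophenyl member is -43.3 kcal/mol and that of the 4-cyanophenyl member -46.5 kcal/mol; the difference comes to 3.2 kcal/mol, and the lower value belongs to the 4-cyanophenyl member.

The difference, the 4-cyanophenyl member's reaction energy less the pentafluorophenyl member's, is itself a reaction energy: that of a formal exchange, the 4-cyanophenyl member's reaction run forwards and the pentafluorophenyl member's run backwards.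

As the medium changes, the pentafluorophenyl member's reaction energy shifts by +1.3 kcal/mol, the 4-cyanophenyl member's by -1.4 kcal/mol; the difference was -0.5 kcal/mol and becomes -3.2 kcal/mol: a change of 2.7 kcal/mol.

Within the class (154 counted pairs from 112 reactions), a reaction energy shifts by 1.5 kcal/mol in the median, a difference by 0.7 kcal/mol (sizes only); eight in ten differences change by 1.6 kcal/mol at most; for the 132 pairs that can be ranked in the gas phase, the ranking in the conductor-like model of acetonitrile is the same in 118, reversed in 1 and too close to call in 13; this pair is one of the pairs counted for the class.

For one more pair from the class, no correction is applied: the difference in the gas phase is taken over in the conductor-like model of acetonitrile, and eight times out of ten that misses by 1.6 kcal/mol or less; the lower member stays the lower in 118 of 132 pairs that can be ranked; a difference changes by 0.7 kcal/mol in the median, a reaction energy on its own shifts by 1.5 kcal/mol: at least twice as much; whether the continuum model is right in itself, these counts do not say.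

The rule, applied to this pair, misses by 2.7 kcal/mol, outside the 1.6 kcal/mol allowed; the call is too close in the gas phase; in the conductor-like model of acetonitrile the lower reaction energy belongs to the 4-cyanophenyl member.

How often such an estimate holds was counted on some computed cases of the class; for further cases it may hold less often.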